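`COC[C@@]1(C)C[C@@H:5]2[CH:8]=[N:7][C@@:1]1(C)[N:2]=[N:4]2>>COC[C@@]1(C)C[CH:5]=[CH:8][N:7]=[C:1]1C.[N:4]#[N:2]`

`CC1(C)C[C@H:5]2[CH:8]=[N:7][C@:1]1(C)[N:2]=[N:4]2>>CC1(C)C[CH:5]=[CH:8][N:7]=[C:1]1C.[N:4]#[N:2]`

Taken from left to right as drawn, each of the two reactions is a retro-Diels-Alder loss of dinitrogen from the bridged adduct of an azine and an alkene or allene.

One group differs between the two: the methoxymethyl member carries a methoxymethyl group where the methyl member carries a methyl group. The left-hand side of each is one bicyclic molecule with bridgeheads C1 and C5, joined by three two-atom bridges: N2 and N4; N7 and C8; and two unlabelled carbons, one bonded to C1 and bearing two substituents, the other a methylene bonded to C5. The right-hand side of each is two molecules: dinitrogen, made of N2 and N4, and a six-membered ring holding C1, N7, C8, C5 and the two unlabelled carbons.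

The bond changes are the same in both members. C1-N2 breaks and N4-C5 breaks. C1-N7 rises to a double bond, C5-C8 rises to a double bond, and C8-N7 drops to a single bond. N2-N4, double on the left-hand side, is the triple bond of dinitrogen on the right-hand side.

Now the changed group. On both sides it stands on the unlabelled carbon bonded to C1. It is on no atom whose bonds change: its carbon is next to C1, with the methylene between that carbon and C5.

Neither the kind of energy nor the level changes: each number is an electronic reaction energy at B3LYP-D3(BJ)/def2-SVP; the four numbers rest on the structures optimised in the gas phase; right-hand side less left-hand side, taken between the separate, relaxed molecules of the two sides: that is either member's reaction energy; reaction energies are ranked with their signs, the more negative being the lower, and not ranked at 1.0 kcal/mol or less apart.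

In the gas phase the methoxymethyl member shows a reaction energy of -32.6 kcal/mol, the methyl member one of -31.9 kcal/mol: a difference of 0.7 kcal/mol, too close to call.

The methoxymethyl member has a reaction energy of -30.8 kcal/mol in a conductor-like polarizable continuum model of acetonitrile, the methyl member one of -29.6 kcal/mol; the methoxymethyl member's reaction energy is the lower of the two, by 1.2 kcal/mol.

The difference, the methyl member's reaction energy less the methoxymethyl member's, is itself a reaction energy: that of a formal exchange, the methyl member's reaction run forwards and the methoxymethyl member's run backwards.

The shifts from the gas phase to the conductor-like model of acetonitrile are +1.8 kcal/mol (the methoxymethyl member) and +2.3 kcal/mol (the methyl member); the difference between the two changes by 0.5 kcal/mol, from +0.7 kcal/mol to +1.2 kcal/mol.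

The count for this class covers 416 pairs built from 385 reactions: a reaction energy shifts by 2.4 kcal/mol in the median, a difference by 0.3 kcal/mol (sizes only); eight in ten differences change by 0.7 kcal/mol at most; for the 191 pairs that can be ranked in the gas phase, the ranking in the conductor-like model of acetonitrile is the same in 157, reversed in none and too close to call in 34; the pairs counted for the class include this pair.

On a further pair from this class, no correction is applied: the difference in the gas phase is taken over in the conductor-like model of acetonitrile, and eight times out of ten that misses by 0.7 kcal/mol or less; the lower member stays the lower in 157 of 191 pairs that can be ranked; a difference changes by 0.3 kcal/mol in the median, a reaction energy on its own shifts by 2.4 kcal/mol: at least twice as much; agreement between the two settings is counted; the accuracy of the continuum model is a separate matter.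

For this pair the rule is off by 0.5 kcal/mol, a miss within the 0.7 kcal/mol that covers eight pairs in ten; no ranking can be given in the gas phase; in the conductor-like model of acetonitrile the methoxymethyl member is the lower.

How often such an estimate holds was counted on some computed cases of the class; for further cases it may hold less often.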